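`COC(=O)[C@]1(SC)C[C@@H:4]2[CH:8]=[N:1][C@@:5]1(C)[N:9]=[N:2]2>>COC(=O)[C@]1(SC)C[CH:4]=[CH:8][N:1]=[C:5]1C.[N:2]#[N:9]`

`CC[C@@]1(C(=O)OC)C[C@@H:4]2[CH:8]=[N:1][C@@:5]1(C)[N:9]=[N:2]2>>CC[C@@]1(C(=O)OC)C[CH:4]=[CH:8][N:1]=[C:5]1C.[N:2]#[N:9]`

Read from left to right, both reactions drawn here are of one class: each is a retro-Diels-Alder loss of dinitrogen from the bridged adduct of an azine and an alkene or allene.

One group is all that separates the two structures: the methylthio member has a methylthio group, joined through sulfur, where the ethyl member has an ethyl group, joined through carbon. The rest of the drawing is the same in both. Each starting molecule is a bicyclic cage with two bridgehead carbons, C4 and C5. C4 carries a hydrogen and C5 carries a methyl group. Three two-atom bridges run between them: C8 double-bonded to N1, N2 double-bonded to N9, and a methylene joined to a ring carbon that has no hydrogen. That ring carbon is bonded to C5 and carries the methyl ester and the changed group. The changed group thus sits next to a reacting atom, C5, on a carbon that keeps all its own bonds. In both members the same two bonds break, C5-N9 and N2-C4, and no bond forms between atoms that were apart. C5-N1 rises to a double bond, C4-C8 rises to a double bond, N2-N9 rises to a triple bond, and C8-N1 drops to a single bond. N2 and N9 leave as dinitrogen. The other product is a six-membered ring made of C4, C8, N1, C5, the carbon with the changed group, and the methylene, with the ester and both substituents still in place.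

The two barriers have the same kind of zero: the reactant at its lowest located minimum; both kinds of energy rest on the geometries computed at B3LYP-D3(BJ)/def2-SVP, and the harmonic frequencies are computed there too; the numbers compared are barriers at B3LYP-D3(BJ)/def2-SVP in the gas phase; at 1.0 kcal/mol or less a gap counts as too close to call; the free energies are for 298.15 K, each molecule taken as an ideal gas at 1 atm.

The barriers in electronic energy are 6.1 kcal/mol for the methylthio member and 7.3 kcal/mol for the ethyl member, a gap of 1.2 kcal/mol with the methylthio member as the lower.

In free energy the calculation gives 4.2 kcal/mol for the methylthio member and 5.1 kcal/mol for the ethyl member; with 0.9 kcal/mol between the two, the barriers are too close to call.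

From electronic energy to free energy the methylthio member's barrier moves by -1.9 kcal/mol and the ethyl member's by -2.2 kcal/mol: the gap (the ethyl member's barrier less the methylthio member's) goes from +1.2 kcal/mol to +0.9 kcal/mol and so moves by 0.3 kcal/mol.

For the 416 pairs counted in this class, which 385 reactions make up, a gap moves by 0.1 kcal/mol in the median where a barrier moves by 2.2 kcal/mol (sizes alone), and by 0.3 kcal/mol or less in eight pairs of ten; taken over the 71 pairs whose gap is called in electronic energy: the same order in free energy in 44, the other order in none, too close to call in 27; this pair is among those counted.

Where a further pair of the class comes in, take the gap in electronic energy as the estimate of the gap in free energy, usually to within 0.3 kcal/mol; a single barrier is another matter: its median move, 2.2 kcal/mol, is at least twice the gap's, 0.1 kcal/mol; how true the harmonic treatment is lies outside these numbers.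

This pair's gap moves by 0.3 kcal/mol, within the allowance of 0.3 kcal/mol; the methylthio member has the lower barrier in electronic energy; in free energy the two are too close to call.

How often such an estimate holds was counted on some computed cases of the class; for further cases it may hold less often.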